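Three bonds have to be made or broken in `CN(C)C(=O)[C@H:3]([CH3:9])[Se@:1](C)=[O:4]>>CN(C)C(=O)[CH:3]=[CH2:9].C[Se:1][OH:4]`: H9-O4 forms, H9-C9 breaks and C3-Se1 breaks. The step drawn here, read from left to right, is a selenoxide syn elimination. In the reactant `[CH3:9][C@@H:3](C(=O)N(C)C)[Se@:1](C)=[O:4]`, C3 carries the carbonyl carbon of the dimethylamide group, one hydrogen, the methyl carbon C9 and Se1. Besides C3 and O4, Se1 bears a methyl group, and both C3 and Se1 are stereocentres as drawn. H9 is one of the three hydrogens on C9, and it passes to O4. C9-C3 rises to a double bond, and Se1-O4 drops to a single bond. Two molecules result. The first, `[CH2:9]=[CH:3]C(=O)N(C)C`, is an acrylamide with C9 as its methylene end. In the second, `C[Se:1][OH:4]`, Se1 has two neighbours, a methyl carbon and O4, and O4 bears the former H9. At the saddle point the reacting atoms form a ring of five atoms, and the shape is s-cis: the oxygen of the non-reacting carbonyl group on C3 lies on the same side of its bond to C3 as the forming double bond C9-C3. The zero of every barrier is the reactant at its lowest located minimum; barriers are told in electronic energy, at B3LYP-D3(BJ)/def2-SVP; the structures are the gas-phase ones throughout, and a solvent model is laid on them in single-point calculations. This step's barrier stands at 20.5 kcal/mol in the gas phase and at 20.4 kcal/mol in a conductor-like polarizable continuum model of toluene: a change of -0.1 kcal/mol. Looking at all 134 counted steps of this class, the shifts centre on a median of +1.1 kcal/mol, with eight of ten inside +0.4 kcal/mol to +1.5 kcal/mol; this step is one of the counted; it lies below that span. Turning to a further step of this class, the barrier in the gas phase plus 1.1 kcal/mol serves as the estimate of the one in the conductor-like model of toluene, the margin being 0.7 kcal/mol (so far does the span reach from its median); that margin is on the change of medium alone; with 0.7 kcal/mol of margin on 1.1 kcal/mol, eight cases of ten share the sign of the shift, while its size runs from +0.4 kcal/mol to +1.5 kcal/mol. Carried out on this step, the rule gives 20.5 kcal/mol plus 1.1 kcal/mol, that is 21.6 kcal/mol; the calculation in the conductor-like model of toluene gives 20.4 kcal/mol; the two lie 1.2 kcal/mol apart, outside the margin; with nothing added the gap would be 0.1 kcal/mol: on this step the rule does worse than leaving the barrier as it is. With the geometries unchanged, a better level, ωB97M-V/def2-TZVP, gives this step a gas-phase barrier of 28.3 kcal/mol.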